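Start with what sits on the reacting atoms in this drawing: `[CH:3]#[N+:4][S-:7].FC(F)(F)[N:2]=[CH2:1]>>FC(F)(F)[N:2]1[CH:3]=[N:4][S:7][CH2:1]1`. As drawn, from left to right, this step is a 1,3-dipolar cycloaddition of a nitrile sulfide to an imine. What do you see on the left? The nitrile sulfide `[CH:3]#[N+:4][S-:7]` is a chain of three heavy atoms: C3 carries one hydrogen and a triple bond to N4, and N4, formally positive, is joined to S7, formally negative. The imine `[CH2:1]=[N:2]C(F)(F)F` has a trifluoromethyl group on N2, and the other atom of its double bond, C1, is a methylene end with two hydrogens. And on the right? You have `FC(F)(F)[N:2]1[CH:3]=[N:4][S:7][CH2:1]1`, a neutral five-membered ring. Which bonds are new? C3-N2 forms, and S7-C1 forms. Is any bond gone outright? None is: N2-C1 drops to a single bond, and C3-N4 stands as a double bond in the product, with no formal charge on N4 or S7. The geometries come from B3LYP-D3(BJ)/def2-SVP and stay the same at both levels; all energies are electronic energies in the gas phase; reaction energies are differences between the separate, relaxed molecules of the two sides. From M06-2X/def2-TZVP to ωB97M-V/def2-TZVP this step's reaction energy goes from -47.1 kcal/mol to -50.7 kcal/mol, a shift of -3.6 kcal/mol. In this class, with 69 steps counted, the median shift is -4.5 kcal/mol, with eight of ten between -5.3 kcal/mol and -3.7 kcal/mol; this step is among those counted and lies over that span. Given a further step of the class, the estimate of the reaction energy at ωB97M-V/def2-TZVP is the value at M06-2X/def2-TZVP less 4.5 kcal/mol, give or take 0.8 kcal/mol (how far that span reaches from its median); such a margin covers the move from one level to the other and says nothing of the error left at the second. This step by the rule: -47.1 kcal/mol less 4.5 kcal/mol comes to -51.6 kcal/mol, against -50.7 kcal/mol at ωB97M-V/def2-TZVP, 0.9 kcal/mol away, outside the margin.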